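`CCOC(=O)[CH2:1][C:4](=O)[CH:9]=[N+:8]=[N-:5]>>CCOC(=O)[CH2:1][CH:9]=[C:4]=O.[N:8]#[N:5]`

`Cl[CH2:1][C:4]([CH:9]=[N+:8]=[N-:5])=[O:7]>>[N:5]#[N:8].Cl[CH2:1][CH:9]=[C:4]=[O:7]`

As drawn, from left to right, either reaction is a Wolff rearrangement.

The single change between the two structures lies on C1: the ethoxycarbonyl member carries an ethoxycarbonyl group there, attached through its carbonyl carbon, and the chloro member carries a chlorine atom. Each reactant is a diazoketone. Its carbonyl carbon, C4, is bonded on one side to the methylene carbon C1 and on the other to the diazo carbon C9. C9 bears one hydrogen and is joined to N8, which in turn is joined to the terminal nitrogen N5. The drawn changes are common to both reactions: C9-N8 breaks, C1-C4 breaks, and C1-C9 forms. C4-C9 rises to a double bond, and N5-N8 to a triple bond. The varied group therefore stands directly on an atom that loses one bond to carbon and gains another, and it remains on C1 throughout. In each reaction, N8 and N5 leave as dinitrogen. The organic product is a ketene in which C4 is doubly bonded to both oxygen and C9, while C9 bears one hydrogen and the methylene carbon C1. That methylene carbon holds the ethoxycarbonyl group in one product and the chlorine atom in the other.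

Either member's barrier starts from the reactant at its lowest located minimum; all barriers here are electronic energies in the gas phase; one set of geometries, from B3LYP-D3(BJ)/def2-SVP, serves both levels; no lower barrier is named where the two lie within 1.0 kcal/mol.

At M06-2X/def2-TZVP the barrier is 41.0 kcal/mol for the ethoxycarbonyl member and 42.2 kcal/mol for the chloro member: the two lie 1.2 kcal/mol apart, and the ethoxycarbonyl member has the lower barrier.

The ethoxycarbonyl member comes to a barrier of 37.1 kcal/mol at ωB97M-V/def2-TZVP, the chloro member to one of 38.0 kcal/mol; at 0.9 kcal/mol apart the two are too close to call.

The change from M06-2X/def2-TZVP to ωB97M-V/def2-TZVP moves the ethoxycarbonyl member's barrier by -3.9 kcal/mol and the chloro member's by -4.2 kcal/mol; taken as the chloro member's barrier less the ethoxycarbonyl member's, the gap is +1.2 kcal/mol at M06-2X/def2-TZVP and +0.9 kcal/mol at ωB97M-V/def2-TZVP, a move of 0.3 kcal/mol.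

Taking the counted pairs of the class together, 135 pairs of 108 reactions, by size, the median move is 4.1 kcal/mol for a barrier and 0.3 kcal/mol for a gap, and eight gaps of ten move by 0.5 kcal/mol or less; among the 82 pairs with a called gap at M06-2X/def2-TZVP the order is the same at ωB97M-V/def2-TZVP for 81, the other way round for none and too close to call for 1; the count holds this pair too.

If a further pair of this class is in question, the gap at ωB97M-V/def2-TZVP is estimated as the gap at M06-2X/def2-TZVP, plus or minus 0.5 kcal/mol in eight cases of ten; a single barrier is another matter: its median move, 4.1 kcal/mol, is at least twice the gap's, 0.3 kcal/mol; these numbers are on the change of level alone, not on how true either level is.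

This pair's gap moves by 0.3 kcal/mol, within the 0.5 kcal/mol that eight of ten keep; and the order that is called at M06-2X/def2-TZVP cannot be called at ωB97M-V/def2-TZVP.

How often such an estimate holds was counted on some computed cases of the class; for further cases it may hold less often.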